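Which bonds have to be made and broken in `CCC[C:9](=O)[N:2](C)/[C:4](C)=[N:7]/CC>>CCC[C:9](=O)[N:7](CC)/[C:4](C)=[N:2]/C`, and what does each reacting atom bear?

The step drawn here, read from left to right, is a 1,3-shift of an acyl group between the two nitrogens of an amidine.

The bond to be made is C9-N7, and the bond to be broken is C9-N2. Two further bonds belong to the change: N2-C4 rises to a double bond, and C4-N7 drops to a single bond. The reacting atoms are therefore C9, N2, C4 and N7.

In the reactant, the amidine unit is the chain N2, C4, N7, with C4 between the two nitrogens. C4 bears a methyl group, a single bond to N2 and a double bond to N7. N2 is the nitrogen that holds the acyl group: it has three single bonds, to C9, to C4 and to its methyl group. N7 has its double bond to C4 and a single bond to an ethyl group, and it bears no acyl group. C9 is the carbonyl carbon of a butanoyl group, and it bears a doubly bonded oxygen and a straight propyl chain. The oxygen and the propyl chain remain on C9 on both sides of the reaction. The methyl group on C4, the methyl group on N2 and the ethyl group on N7 also remain where they are drawn.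

The two nitrogens carry different groups, methyl on N2 and ethyl on N7, so the two sides of the reaction are different molecules. They are isomers, both neutral as drawn, and neither holds a ring.

What is new in the product is the amide link C9-N7: N7 now bears the acyl group beside its ethyl group, and N2 bears its methyl group and the double bond to C4.

B3LYP-D3(BJ)/def2-SVP, gas phase, for energies, geometries and harmonic frequencies alike; in this class one molecule passes through the saddle point, and both barriers count from the reactant at its lowest located minimum. Added here is the change in zero-point energy, the energy that a molecule's vibrations keep even at absolute zero. 30.3 kcal/mol in electronic energy, 28.9 kcal/mol with zero-point energy: a correction of -1.4 kcal/mol. Over 59 counted reactions of the class: a median of -1.7 kcal/mol, -2.0 kcal/mol to -1.4 kcal/mol for four in five. For a further reaction of the class: its electronic barrier less 1.7 kcal/mol, margin 0.3 kcal/mol: enough in at least four of five counted reactions. What the median correction gives here, 28.6 kcal/mol, misses the computed 28.9 kcal/mol by 0.3 kcal/mol: inside the margin.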